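Let us start with what is drawn on the board: `Cl[c:5]1o[cH:3][cH:2][cH:8]1.Clc1ccccc1[CH:9]=[O:1]>>Clc1ccccc1[C@H:9]1[C@@:5]2(Cl)O[C@H:3]([CH:2]=[CH:8]2)[O:1]1`. The furan `Cl[c:5]1[cH:8][cH:2][cH:3]o1` carries its chlorine on C5, and C5 and C3 are the two ring carbons bonded to the ring oxygen. Its partner is an aldehyde, with C9 as the carbonyl carbon and O1 as the carbonyl oxygen. Two bonds form, C5-C9 and C3-O1. The group we change sits directly on C9, an atom that gains a bond. In `[O:1]=[CH:9]c1ccccc1Cl` that group is the 2-chlorophenyl ring, with its chlorine on the ring carbon next to the one joined to C9. In `O=CC1OCCO1` it is the 1,3-dioxolan-2-yl group, whose attachment carbon bears two oxygens.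

The forecaster reasoned that those two oxygens would pull electron density from the carbonyl and make C9 a better acceptor. It reasoned that the saturated carbon on C9 would offer no conjugation to give up. The forecaster reasoned that the aryl ring would conjugate with the carbonyl in the free aldehyde and that this would be forfeited at the transition state. The forecaster concluded that the 1,3-dioxolan-2-yl aldehyde would react more readily, and it guessed a size for the gap.

Unless something else is named, an energy here is an electronic energy at ωB97M-V/def2-TZVP on geometries from B3LYP-D3(BJ)/def2-SVP in the gas phase and a barrier is counted from the separated molecules. The blind forecast that the 1,3-dioxolan-2-yl member would have the lower barrier holds: the barrier in electronic energy above the separated molecules at ωB97M-V/def2-TZVP//B3LYP-D3(BJ)/def2-SVP in the gas phase for the 2-chlorophenyl member, 23.4 kcal/mol, is higher than that for the 1,3-dioxolan-2-yl member, 21.1 kcal/mol. Now the size of the gap: the blind forecast of 2.5 kcal/mol for the gap by which the 1,3-dioxolan-2-yl member would lie below the other, both barriers taken in electronic energy above the separated molecules at ωB97M-V/def2-TZVP//B3LYP-D3(BJ)/def2-SVP in the gas phase, came out 0.2 kcal/mol too large, which counts as a hit. In the calculation, the barrier in electronic energy above the separated molecules at ωB97M-V/def2-TZVP//B3LYP-D3(BJ)/def2-SVP in the gas phase of the 1,3-dioxolan-2-yl member lies 2.3 kcal/mol below that of the 2-chlorophenyl member. Beside these stands a second pair of barriers: the barrier in electronic energy above the separated molecules at B3LYP-D3(BJ)/def2-SVP in the gas phase for the 1,3-dioxolan-2-yl member, 18.2 kcal/mol, is lower than that for the 2-chlorophenyl member, 22.3 kcal/mol.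

Now we look at each member's transition state in turn. Both have the reacting atoms in a ring of six atoms, and both are exo. By bond order is meant the Wiberg bond order in the IAO basis, at B3LYP-D3(BJ)/def2-SVP. The transition state is central in both members.

The change sits on C9, and the forming bond at that atom is C5-C9. We ask about it alongside the mean of the two forming bonds: the two members are about the same in the mean share of their change in bond order that the two forming bonds have made and the share of its change in bond order that C5-C9 has made, all at the transition state. The other end of the carbonyl is O1, and the bond to ask about there is C3-O1. For this bond, the share of its change in bond order that C3-O1 has made at the transition state of the 2-chlorophenyl member, 51%, is larger than that at the transition state of the 1,3-dioxolan-2-yl member, 38%. Bond against bond inside each member, at the transition state of the 2-chlorophenyl member, C5-C9 and C3-O1 are about equally far along, while at the transition state of the 1,3-dioxolan-2-yl member, C3-O1 is less advanced than C5-C9.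

How evenly do the two bonds change? The synchronicity at the transition state of the 1,3-dioxolan-2-yl member, 0.77, is smaller than that at the transition state of the 2-chlorophenyl member, 0.96.

And where does the step end? The products are `Clc1ccccc1[C@@H]1O[C@H]2C=C[C@]1(Cl)O2` and `Cl[C@]12C=C[C@H](O[C@H]1C1OCCO1)O2`. On that last question, the reaction energy in electronic energy between the separate, relaxed molecules of the two sides at ωB97M-V/def2-TZVP//B3LYP-D3(BJ)/def2-SVP in the gas phase for the 1,3-dioxolan-2-yl member, -3.8 kcal/mol, is lower than that for the 2-chlorophenyl member, 0.1 kcal/mol.

Does the share that C3-O1 has made at the transition state go along with the barrier in this pair?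

In this pair the lower barrier in electronic energy above the separated molecules at ωB97M-V/def2-TZVP//B3LYP-D3(BJ)/def2-SVP in the gas phase goes with the smaller share of its change in bond order that C3-O1 has made at the transition state.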